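At the reactant end of the path two separate molecules stand side by side: `CC(=O)[CH:2]=[N+:9]=[N-:8]`, in which C2 bears an acetyl group and a hydrogen and is joined to the chain N9, N8, and `CCO[C:7](C)=[CH2:4]`, in which C7 carries an ethoxy group and a methyl group and is doubly bonded to the methylene carbon C4. As drawn, N9 holds a formal positive charge and the terminal N8 a formal negative one. The product `CCO[C@@:7]1(C)[C@@H:2](C(C)=O)[N:9]=[N:8][CH2:4]1` is a ring of five atoms that runs C7, C2, N9, N8, C4 and back to C7. Reading the two sides against each other shows what has to happen. C2-C7 forms and N8-C4 forms. C2-N9 drops to a single bond, and C7-C4 drops to a single bond. N9 and N8 are drawn without formal charge in the product, and C7 and C2 have each become a stereocentre. In the transition state the reacting atoms form a ring of five atoms, and the acetyl carbonyl group is turned s-trans to the reacting C2-N9 double bond.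

Several things are open. Does the ring close in one go or by way of an intermediate? Where on the path does the top of the energy profile lie? How high is it? How long are the two new bonds at given points along the way?

On the number of stages, the path has a single stage. To follow the bonds a scale is needed: the bond orders are of Wiberg's kind, in the IAO basis. The energies need a convention as well: unless something else is named, an energy here is an electronic energy at B3LYP-D3(BJ)/def2-SVP in the gas phase, and a barrier is counted from the complex of the two partners.

The two contacts to look at are the one from C2 to the substituted carbon C7 and the one from the terminal nitrogen N8 to the methylene carbon C4. The calculation finds that 25% into the stretch of the path in which the bonds change, the electronic energy at B3LYP-D3(BJ)/def2-SVP in the gas phase stands at 23.4 kcal/mol above the complex of the two partners; C2-C7 is 2.47 Å long (bond order 0.16), N8-C4 is 2.23 Å long (0.23).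

The next thing to locate is the saddle point. In the computed profile the transition state comes at 41% of the stretch of the path in which the bonds change, and judged by how far the bond changes have come, the transition state is early. Its height comes out as a 26.2 kcal/mol barrier in electronic energy above the complex of the two partners at B3LYP-D3(BJ)/def2-SVP in the gas phase. A single-point energy on the same geometry yields a 29.7 kcal/mol barrier in electronic energy above the complex of the two partners at ωB97M-V/def2-TZVP//B3LYP-D3(BJ)/def2-SVP in the gas phase.

Beyond the saddle point, each new bond can be asked where its own midpoint lies. For the carbon-carbon contact, C2-C7 is half changed at 54% of the stretch of the path in which the bonds change. For the nitrogen-carbon contact, N8-C4 is half changed at 46% of that stretch.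

What remains is the product end of the stretch, where the same two distances and the energy relative to the starting complex are again the quantities to read. There, 96% into the stretch of the path in which the bonds change, the electronic energy at B3LYP-D3(BJ)/def2-SVP in the gas phase stands at 5.2 kcal/mol below the complex of the two partners; C2-C7 is 1.73 Å long (bond order 0.84), N8-C4 is 1.55 Å long (0.96).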